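`COC(=O)C[C:8](=[O:2])[CH:6]=[C:4]=[O:10].[CH:9]#[CH:7]>>COC(=O)C[c:8]1[o:2][cH:9][cH:7][c:4](=[O:10])[cH:6]1`

`CC(=O)OC[C:8](=[O:2])[CH:6]=[C:4]=[O:10].[CH:9]#[CH:7]>>CC(=O)OC[c:8]1[o:2][cH:9][cH:7][c:4](=[O:10])[cH:6]1`

The pair shown is made of two reactions of a single class: from left to right as drawn, a [4+2] cycloaddition of an alpha-oxoketene with an alkyne to a 4H-pyran-4-one each time.

The single change between the two structures is the group on C8: the (methoxycarbonyl)methyl member carries a methylene carbon bonded to the carbonyl carbon of a methyl ester, and the acetoxymethyl member carries a methylene carbon bonded to the oxygen of an acetyl ester. On the left-hand side of each reaction stand two molecules. One is ethyne, with C9 triply bonded to C7. The other is a chain in which C8 is a ketone carbon, doubly bonded to O2 and singly bonded to C6, and C6 is doubly bonded to C4, which is doubly bonded to O10. The right-hand side of each reaction is one molecule with a six-membered ring. That ring runs O2, C9, C7, C4, C6, C8 and back to O2, with O10 on C4. For both members, O2-C9 and C4-C7 are the new bonds, and none breaks. O2-C8 drops to a single bond, C6-C4 drops to a single bond, C8-C6 rises to a double bond, and C9-C7 goes from triple to double. On both sides the changed group stands directly on C8, one of the atoms whose bonds change, and C8 is next to O2, an end of the new bond O2-C9.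

Neither the kind of energy nor the level changes: each number is an electronic reaction energy at B3LYP-D3(BJ)/def2-SVP; either member's reaction energy is a difference between the separate, relaxed molecules of the two sides: right-hand side less left-hand side; reaction energies are ranked with their signs, the more negative being the lower, and not ranked at 1.0 kcal/mol or less apart; structures are not part of the comparison: reactants and products are the gas-phase ones in both media.

The (methoxycarbonyl)methyl member's reaction energy in the gas phase amounts to -62.7 kcal/mol, the acetoxymethyl member's to -61.4 kcal/mol; the (methoxycarbonyl)methyl member's reaction energy is the lower of the two, by 1.3 kcal/mol.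

The (methoxycarbonyl)methyl member has a reaction energy of -63.0 kcal/mol in a conductor-like polarizable continuum model of toluene, the acetoxymethyl member one of -61.1 kcal/mol; the (methoxycarbonyl)methyl member's reaction energy is the lower of the two, by 1.9 kcal/mol.

The difference, the acetoxymethyl member's reaction energy less the (methoxycarbonyl)methyl member's, is itself a reaction energy: that of a formal exchange, the acetoxymethyl member's reaction run forwards and the (methoxycarbonyl)methyl member's run backwards.

The shifts from the gas phase to the conductor-like model of toluene are -0.3 kcal/mol (the (methoxycarbonyl)methyl member) and +0.3 kcal/mol (the acetoxymethyl member); the difference reads +1.3 kcal/mol in the gas phase and +1.9 kcal/mol in the conductor-like model of toluene and so changes by 0.6 kcal/mol.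

For 333 pairs from 229 reactions of the class, by size, reaction energies shift by 0.6 kcal/mol in the median and differences change by 0.2 kcal/mol; eight in ten differences change by no more than 0.5 kcal/mol; of 217 pairs with a lower member in the gas phase, that member is still the lower in the conductor-like model of toluene in 207, the other one in none, and the call is too close in 10; this pair was itself counted.

Looking ahead to the next pair of this class, the difference in the conductor-like model of toluene can be put equal to the one in the gas phase, a rule that is off by 0.5 kcal/mol or less eight times out of ten; of the 217 ranked pairs the ranking survives in 207; one reaction energy alone shifts by 0.6 kcal/mol in the median, at least double the 0.2 kcal/mol of a difference; the counts compare one setting with the other and give no verdict on the continuum model.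

This pair: a change of 0.6 kcal/mol in the difference, outside the 0.5 kcal/mol that covers eight pairs in ten; and the (methoxycarbonyl)methyl member keeps the lower reaction energy from the gas phase to the conductor-like model of toluene.

How often such an estimate holds was counted on some computed cases of the class; for further cases it may hold less often.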